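Before any number, what do the drawn structures say? In `[H]/[N:4]=[CH:2]/C` the imine carbon C2 bears a methyl group and a hydrogen, and N4 bears a hydrogen. In `C/[CH:3]=[C:8](\C)[NH2:6]` the alkene carbon C3 carries a methyl group, C8 carries a methyl group and the amino nitrogen N6, and H6 is one of the hydrogens on N6. The product `[H]/[N:6]=[C:8](\C)[CH:3](C)[NH:4][CH2:2]C` tells which bonds must change. C3-N4 forms and H6-C2 forms, while N6-H6 breaks. C8-N6 rises to a double bond, C8-C3 drops to a single bond, and C2-N4 drops to a single bond. At the saddle point the reacting atoms form a ring of six atoms.

What has to be known before a barrier means anything? Its level, its medium, its kind of energy and its zero. The saddle point and the minima on both sides were optimised at B3LYP-D3(BJ)/def2-SVP; every other level is a single point on those structures. As convention, energies are given in electronic energy at B3LYP-D3(BJ)/def2-SVP in the gas phase, unless something else is named, and a barrier is counted from the separated molecules.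

How high is the barrier at the geometry's own level, and what do the other two levels make of it? For this step, the barrier in electronic energy above the separated molecules in the gas phase, always with the saddle point and the minima on both sides as optimised at B3LYP-D3(BJ)/def2-SVP, comes to 32.0 kcal/mol at B3LYP-D3(BJ)/def2-SVP, 38.7 kcal/mol at B3LYP/def2-SVP and 41.2 kcal/mol at ωB97M-V/def2-TZVP.

What part does the dispersion term play within the first pair of levels? Here, at B3LYP-D3(BJ)/def2-SVP, in electronic energy, the D3(BJ) dispersion term lowers the barrier, counted from the separated molecules, by 6.7 kcal/mol.

And what is the shift to the remaining level, against the geometry's own? For this saddle point, going from B3LYP-D3(BJ)/def2-SVP to ωB97M-V/def2-TZVP//B3LYP-D3(BJ)/def2-SVP, in electronic energy in the gas phase, raises the barrier, counted from the separated molecules, by 9.2 kcal/mol.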